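How high is the barrier when one aromatic ring has to pass through the plane of the ring it is bonded to? OrbMol v2 (a neural network potential) provided structures and energies. The discussion takes up three molecules, and the drawing comes first in each case.

Compound P is `n1([c:6]([c:8](-[c:1]2[c:3]([O:4]C)ccc[cH:2]2)[c:5](SC)n1)[NH2:7])-c1c(cc(C(F)(F)F)cc1Cl)Cl`. Its axis, C1-C8, joins a benzene ring to a five-membered ring holding adjacent nitrogen atoms, and the outer of those nitrogens carries a third aromatic ring with a pair of chlorine atoms and a trifluoromethyl group. Of the four atoms beside the axis of compound P, C2 bears a hydrogen, C3 bears a methoxy group, C6 bears an amino group and C5 bears a sulfur substituent.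

Compound Q is `CC([S:17][c:15]1nc2[c:14](ccnc2)[n:16]1-[c:11]1[cH:13]cc(C#N)c2cccc[c:12]21)(C)C(O)=O`. Here N16 belongs to a five-membered ring fused to a pyridine ring, and C11 belongs to a naphthalene unit with a cyano group on its far side. Next to the axis of compound Q, C12 belongs to a fused ring, C13 bears a hydrogen, C15 bears a sulfur substituent and C14 belongs to a fused ring. Beyond S17 stands a carbon with a pair of methyl groups and a carboxylic acid group.

Compound R is `C(F)(c1cc(c(-n2n[c:26](SC)[c:24](-[c:18]3[cH:25]ccc[c:23]3[S:21]C)[c:22]2[NH2:19])c(c1)Cl)Cl)(F)F`. The five-membered ring and its outer aromatic ring repeat those of compound P, while S21 carries a methyl group and takes the place held there by the methoxy oxygen. Of the four atoms beside the axis of compound R, C26 bears a sulfur substituent, C22 bears an amino group, C23 bears a sulfur substituent and C25 bears a hydrogen.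

How do the three barriers rank? In each the step is a rotation around the bond between two aromatic rings, through the plane. Take compound P first. At the transition state C3 of compound P faces C6 and C2 faces C5. The twist about C1-C8 of compound P reads 0° at the saddle point, against about 45° before the turn and about 45° after the turn. Here O4 is the methoxy oxygen and H7 sits on the amino nitrogen N7. Where C3 of compound P passes C6, O4···H7 closes to 1.78 Å in the transition state. A turn about C6-N7 of compound P comes with the motion. Numbers mean gas-phase electronic energy, measured from the starting minimum. The calculation gives a climb of 9.0 kcal/mol to the saddle point for compound P. A single starting conformer stands behind each barrier. End minus start of compound P comes to 0.1 kcal/mol, and the two count as level.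

Compound Q comes next. In the flat form of compound Q C15 lines up with C13, and C14 with C12. The twist about N16-C11 of compound Q moves from about 70° through 18° at the transition state to about 75°. The atom H13 is the one carried by C13. On the edge where C15 of compound Q faces C13, the closest contact at the transition state is S17···H13 at 2.30 Å. The path of this molecule crosses a saddle point 29.9 kcal/mol above the start for compound Q. The end minus the start of compound Q comes to 0.1 kcal/mol, and the two count as level. Each molecule has a single located saddle point here, and more may exist.

Compound R completes the set. At the transition state C23 of compound R faces C22 and C25 faces C26. At the transition state the twist about C18-C24 of compound R comes to 6°; it is about 55° before the turn and about 60° after the turn. The atom H19 sits on the amino nitrogen N19. Where C23 of compound R passes C22, the nearest approach is S21···H19 at 2.11 Å. A turn about S21-C23 of compound R comes with the motion. C22-N19 of compound R turns as well on the way. The final path goes over a saddle point 16.1 kcal/mol above the start for compound R. The end of compound R lies 1.5 kcal/mol above the start.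

The molecules differ in more than the groups beside the axis. Compounds P and R share the outer chlorinated ring, whereas compound Q carries its cyano group and its carboxylic acid group instead. The potential imitates ωB97M-V with def2-TZVPD. Every energy and distance in this discussion stems from that one model. From the lowest barrier to the highest the order is compound P, compound R, compound Q.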